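What has to happen to the bonds of `O=[C:2]([N:9]=[O:6])[CH2:1][CH3:7]`? O6-H7 forms, C7-H7 breaks and C1-C2 breaks. In the drawn structures C1-C7 rises to a double bond, C2-N9 rises to a double bond, and N9-O6 drops to a single bond. What leaves is `[CH2:7]=[CH2:1]` beside `O=[C:2]=[N:9][OH:6]`. H7 sits on C7 and must reach O6. Counting along the chain gives H7, C7, C1, C2, N9 and O6, and at the saddle point these reacting atoms form a ring of six atoms.

The structures say which bonds change. They are silent on the price. How high is the climb, and from where is it counted? A convention has to be fixed: the level is B3LYP-D3(BJ)/def2-SVP in the gas phase and the energies are given in electronic energy, unless something else is named; a barrier is counted from the minimum at the reactant end of the path. For the geometry's own level the calculation gives a barrier of 36.8 kcal/mol in electronic energy above the minimum at the reactant end of the path at B3LYP-D3(BJ)/def2-SVP in the gas phase. And where does the path end? The calculation gives a reaction energy of 6.8 kcal/mol in electronic energy between the minima at the two ends of the path at B3LYP-D3(BJ)/def2-SVP in the gas phase.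

A sceptic now asks how far that barrier belongs to the molecule and how far to the method. The structures are kept as they were optimised, and only the method that evaluates them changes. What happens with the same functional when its dispersion term is left off? The calculation then gives a barrier of 37.3 kcal/mol in electronic energy above the minimum at the reactant end of the path at B3LYP/def2-SVP//B3LYP-D3(BJ)/def2-SVP in the gas phase. Set against the starting value, going from B3LYP-D3(BJ)/def2-SVP to B3LYP/def2-SVP//B3LYP-D3(BJ)/def2-SVP, in electronic energy in the gas phase, moves the barrier, counted from the minimum at the reactant end of the path, by 0.5 kcal/mol, which counts as about the same. The ends of the path are then separated by a reaction energy of 5.1 kcal/mol in electronic energy between the minima at the two ends of the path at B3LYP/def2-SVP//B3LYP-D3(BJ)/def2-SVP in the gas phase.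

What does another functional say? The calculation gives a barrier of 45.5 kcal/mol in electronic energy above the minimum at the reactant end of the path at M06-2X/def2-TZVP//B3LYP-D3(BJ)/def2-SVP in the gas phase. Measured against the starting value, going from B3LYP-D3(BJ)/def2-SVP to M06-2X/def2-TZVP//B3LYP-D3(BJ)/def2-SVP, in electronic energy in the gas phase, raises the barrier, counted from the minimum at the reactant end of the path, by 8.6 kcal/mol. For the two ends it gives a reaction energy of 5.8 kcal/mol in electronic energy between the minima at the two ends of the path at M06-2X/def2-TZVP//B3LYP-D3(BJ)/def2-SVP in the gas phase.

One functional remains to be asked. For it the calculation gives a barrier of 48.1 kcal/mol in electronic energy above the minimum at the reactant end of the path at ωB97M-V/def2-TZVP//B3LYP-D3(BJ)/def2-SVP in the gas phase, and for the ends of the path a reaction energy of 8.7 kcal/mol in electronic energy between the minima at the two ends of the path at ωB97M-V/def2-TZVP//B3LYP-D3(BJ)/def2-SVP in the gas phase. As for the distance from the starting value, going from B3LYP-D3(BJ)/def2-SVP to ωB97M-V/def2-TZVP//B3LYP-D3(BJ)/def2-SVP, in electronic energy in the gas phase, raises the barrier, counted from the minimum at the reactant end of the path, by 11.3 kcal/mol.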